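The bonds to be broken in `N#Cc1cccc([C@H:6]2[CH:3]=[CH:8][CH2:9][N:7]=[N:4]2)c1>>N#Cc1cccc(/[CH:6]=[CH:3]/[CH:8]=[CH2:9])c1.[N:7]#[N:4]` are C6-N4 and C9-N7, and no bond forms between atoms that start out unbonded. Both of them belong to a ring of six atoms, which runs C6, C3, C8, C9, N7, N4 and back to C6. As drawn, that ring holds one carbon-carbon double bond, between C3 and C8, and one nitrogen-nitrogen double bond, between N7 and N4. C6 carries one hydrogen and the aryl ring, C9 is a methylene carbon, and each of the two is bonded to one of the nitrogens. With C6-N4 and C9-N7 cut, N7 and N4 leave the carbon skeleton as dinitrogen, and N7-N4 rises to a triple bond. The four carbons remain as an open chain. In it C6-C3 rises to a double bond, C8-C9 rises to a double bond, and C3-C8 drops to a single bond. The chain is then a diene, with a terminal methylene at C9 and the aryl ring at C6. No hydrogen changes its place: C6, C3 and C8 keep one each and C9 keeps two. C6 is a stereocentre in the ring and ceases to be one in the diene, where the aryl ring and C8 are drawn trans across C6-C3. The cyano group stands meta to the carbon that bears C6, and no bond of the aryl ring or of the cyano group changes.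

No structure was relaxed in a solvent: each number there rests on single points at the gas-phase geometries and is set against the gas phase; energies are electronic, at B3LYP-D3(BJ)/def2-SVP, the barrier counted from the minimum at the reactant end of the path; 0.5 kcal/mol or less counts as about the same. The calculation finds a barrier of 6.0 kcal/mol in the gas phase. The path in question links the closed ring of C6, C3, C8, C9, N7 and N4 to the open diene and dinitrogen. With the conductor-like model, acetonitrile raises the barrier by 1.0 kcal/mol; toluene raises it by 0.6 kcal/mol. With SMD, acetonitrile raises the barrier by 1.6 kcal/mol; toluene raises it by 1.0 kcal/mol. For acetonitrile SMD leaves the barrier 0.6 kcal/mol above the conductor-like model's, the larger of the two gaps between the models. Charges are IAO charges. The labelled atoms are the ring carbons C6, C3, C8 and C9 and the ring nitrogens N4 and N7: at them C6-N4 and C9-N7 break, C6-C3 and C8-C9 rise to double bonds, N7-N4 rises to a triple bond and C3-C8 drops to a single bond. At the transition state the labelled atoms bear about as much charge, signs aside, as at the reactant end of the path. Take 100 steps computed alike whose labelled atoms bear about as much charge, signs aside, at the transition state: acetonitrile in the conductor-like model lowers the barrier in 51 of them, leaves it about the same in 33 and raises it in 16; this step is among the 16 with the higher barrier; in SMD acetonitrile raises this step's barrier.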